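`C/[N+:4]([CH2-:7])=[CH:6]/[C:9](C)=O.C[C:5](C(F)(F)F)=[CH2:3]`

Both reactions start from the same molecule, `C/[N+:4]([CH2-:7])=[CH:6]/[C:9](C)=O`. N4 carries a methyl group and sits between the formally negative methylene carbon C7 and C6, and C6 carries the carbonyl carbon C9. Both partners are alkenes with a methylene end, C3, and a second alkene carbon, C5, that carries a methyl group. The trifluoromethyl member is drawn as `C/[N+:4]([CH2-:7])=[CH:6]/[C:9](C)=O.C[C:5](C(F)(F)F)=[CH2:3]>>C[N:4]1[CH2:7][C@@:5](C)(C(F)(F)F)[CH2:3][C@@H:6]1[C:9](C)=O`. Two bonds form, C6-C3 and C7-C5, and C3-C5 and N4-C6 each drop to a single bond. The drawn product holds a five-membered ring.

What differs? One group on the alkene. The trifluoromethyl partner is `C[C:5](C(F)(F)F)=[CH2:3]`, and the methoxy partner is `CO[C:5](C)=[CH2:3]`. The varied group stands on C5, an atom of the reacting set: it is one end of the new bond C7-C5. The other alkene carbon, C3, is the same methylene end in both partners.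

Three questions are open. How high is the barrier with each group? How do the two forming bonds stand at each transition state? Where does each step end?

The barrier comes first, and with it the convention for every energy here: the level is ωB97M-V/def2-TZVP//B3LYP-D3(BJ)/def2-SVP in the gas phase, the energies are given in electronic energy and a barrier is counted from the separated molecules, unless something else is named. In the calculation, going from the methoxy member to the trifluoromethyl member lowers the barrier in electronic energy above the separated molecules at ωB97M-V/def2-TZVP//B3LYP-D3(BJ)/def2-SVP in the gas phase by 11.7 kcal/mol, from 13.6 kcal/mol to 1.9 kcal/mol. Beside this pair stands another, in which the barrier in electronic energy above the separated molecules at B3LYP-D3(BJ)/def2-SVP in the gas phase for the trifluoromethyl member, -2.8 kcal/mol, is lower than that for the methoxy member, 9.0 kcal/mol.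

Now the transition states. The group stands on C5, and the bond to ask about next is C7-C5. How long is it in each member? In the optimised structures, C7-C5 at the transition state of the methoxy member, 2.23 Å, is shorter than that bond at the transition state of the trifluoromethyl member, 2.30 Å.

How does it stand against the other forming bond, C6-C3, within each member? For the methoxy partner, C7-C5 at the transition state of the methoxy member, 2.23 Å, is shorter than C6-C3, 2.43 Å. For the trifluoromethyl partner, C6-C3 at the transition state of the trifluoromethyl member, 2.40 Å, is longer than C7-C5, 2.30 Å.

Distances leave open how far the bonding itself has come, and for that question bond orders are Wiberg bond orders in the IAO basis, at B3LYP-D3(BJ)/def2-SVP. The computed structures place both saddle points on the path: the transition state is early in both members. As for the two forming bonds, the mean share of their change in bond order that the two forming bonds have made at the transition state of the methoxy member, 33%, and that at the transition state of the trifluoromethyl member, 30%, are about the same.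

How evenly do the two bonds change? Here the synchronicity at the transition state of the trifluoromethyl member, 0.94, is larger than that at the transition state of the methoxy member, 0.85.

Where does each step end? Once the ring has closed, the reaction energy in electronic energy between the separate, relaxed molecules of the two sides at ωB97M-V/def2-TZVP//B3LYP-D3(BJ)/def2-SVP in the gas phase for the methoxy member, -50.0 kcal/mol, is higher than that for the trifluoromethyl member, -56.9 kcal/mol.

One question remains for this pair. Does the C7-C5 distance at the transition state go along with the barrier?

In this pair the lower barrier in electronic energy above the separated molecules at ωB97M-V/def2-TZVP//B3LYP-D3(BJ)/def2-SVP in the gas phase goes with the longer C7-C5 distance at the transition state.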